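How close can someone get to the barrier and the transition state of this step from the drawing alone?

Let us go slowly, beginning with what the forecaster had in hand. It could see the structures, the bonds that change, the level, the medium and what was asked; it could see no number of the calculation. Here is the step as drawn: `C[C:2]([CH3:3])=[C:4](C)[C:7](c1ccc([N+](=O)[O-])cc1)=[O:6]>>C[C:2](=[CH2:3])/[C:4](C)=[C:7](/c1ccc([N+](=O)[O-])cc1)[OH:6]`.

Read the left side atom by atom. H3 sits on C3, a methyl carbon attached to C2. C2 carries a second methyl group and is double bonded to C4. C4 carries a methyl group of its own and is joined to C7, the carbonyl carbon, whose oxygen is O6. C7 also bears the para-nitrophenyl ring. Reading across the arrow, H3-C3 breaks and H3-O6 forms. C3-C2 and C4-C7 each rise to a double bond, while C2-C4 and C7-O6 each drop to a single bond.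

The step drawn here, read from left to right, is a [1,5] sigmatropic shift of hydrogen from a methyl group, cis to the carbonyl group, to the oxygen of an enone or enal, giving a dienol.

Now follow the forecaster's thinking. The forecaster reasoned that the barrier should come from H3 standing between two atoms held at a fixed distance. It thought that the strong new oxygen-hydrogen bond should make transfer onto oxygen easier than a shift between carbons. It argued that the para-nitrophenyl group should leave O6 somewhat less basic, and that this should raise the barrier a little. The forecaster expected the product to be less stable than the reactant, because a conjugated ketone should be more stable than a dienol. From that it inferred that the transition state should lie past the midpoint. It expected a late transition state, with H3-C3 stretched and H3-O6 already close to its final length. The forecaster also guessed a value for the barrier and for each of these two lengths.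

Now turn to the computed saddle point. It has a single imaginary frequency of 1759i cm-1, and the path has a single stage.

Start with H3-C3, the bond that breaks. The optimised path has H3-C3 at 1.10 Å at the reactant end of the path and H3-C3 at 1.37 Å at the transition state. The forecast of 1.40 Å for H3-C3 is 0.03 Å longer than the calculated value and counts as a hit.

Then take the oxygen side. Here the optimised path has H3-O6 at 0.97 Å at the product end of the path and H3-O6 at 1.25 Å at the transition state. The forecast of 1.26 Å for H3-O6 is 0.01 Å longer than the calculated value and counts as a hit.

How far have the bonds come at that point? The charges are IAO charges and the bond orders are of Wiberg's kind, in the IAO basis, at B3LYP-D3(BJ)/def2-SVP. The saddle point carries a bond order of 0.41 for H3-O6 at the transition state and a bond order of 0.44 for H3-C3. H3-O6 has made 50% of its change in bond order, and H3-C3 has made 55% of its change in bond order. On average the two forming and breaking bonds stand at 52% of their change in bond order. The blind forecast that the transition state would be late does not hold: the transition state is central. The same structure has a synchronicity of 0.96 at the transition state, and H3-C3 and H3-O6 are about equally far along at the transition state.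

The carbon skeleton and the carbonyl group share in the change. The two bonds on their way to double bonds have a bond order of 1.36 for C3-C2 at the transition state and a bond order of 1.36 for C4-C7. The two on their way to single bonds have a bond order of 1.34 for C2-C4 and a bond order of 1.38 for C7-O6.

Look next at the moving atom and its two partners. For the moving atom the calculation has a charge of 0.14 e on H3 at the reactant end of the path and a charge of 0.27 e on H3 at the transition state. The carbon it leaves has a charge of -0.39 e on C3 at the reactant end of the path and a charge of -0.45 e on C3 at the transition state. The oxygen it approaches has a charge of -0.41 e on O6 at the reactant end of the path and a charge of -0.43 e on O6 at the transition state.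

That leaves the energies. Unless the sentence names something else, read every energy as free energy (harmonic, 1 M) at ωB97M-V/def2-TZVP on geometries from B3LYP-D3(BJ)/def2-SVP in the gas phase and every barrier as measured from the reactant at its lowest located minimum. The two ends of the step are separated by a reaction energy of 11.2 kcal/mol between the reactant and the product, each at its lowest located minimum, in free energy (harmonic, 1 M) at ωB97M-V/def2-TZVP//B3LYP-D3(BJ)/def2-SVP in the gas phase.

As for the height of the climb, the barrier in free energy (harmonic, 1 M) above the reactant at its lowest located minimum in the gas phase, always with the saddle point and the minima on both sides as optimised at B3LYP-D3(BJ)/def2-SVP, comes to 25.8 kcal/mol at B3LYP-D3(BJ)/def2-SVP, 31.8 kcal/mol at M06-2X/6-31G(d), 24.1 kcal/mol at PBE0-D3(BJ)/def2-SVP, 29.7 kcal/mol at ωB97X-D/def2-TZVP and 29.8 kcal/mol at ωB97M-V/def2-TZVP. The blind forecast of 33.0 kcal/mol for the barrier in free energy (harmonic, 1 M) above the reactant at its lowest located minimum at ωB97M-V/def2-TZVP//B3LYP-D3(BJ)/def2-SVP in the gas phase lies 3.2 kcal/mol over the calculated value.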